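What the forecaster could see was the reaction as drawn, `c1c(/[N:7]=[CH:5]/c2c3cc(ccc3oc2)OC)ccc(c1)F.[OH:2][C:1](=O)[C@@H]1CCC[N:6]1[C:3]1CCCC[CH:11]=1>>COc1cc2c(occ2[C@H:5]([NH:7]c2ccc(cc2)F)[C@H:11]2/[C:3](CCCC2)=[N+:6]2\CCC[C@H]2[C:1]([O-:2])=O)cc1`, with the list of bonds that change, the level and the medium; what it could not see was any number of the calculation. C5 is the imine carbon, bonded to N7. C11 is an alkene carbon of the enamine, and C3, its partner in that double bond, is bonded to N6. H2 sits on O2 of the carboxylic acid. C5-C11 and N7-H2 form, while H2-O2 breaks. In the product, C5-N7 and C3-C11 are drawn as single bonds, N6-C3 is drawn as a double bond, N6 bears a positive formal charge and O2 a negative one.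

The change drawn is an addition of a proline enamine to an imine.

The forecaster pictured a compact cyclic arrangement in which C11 would attack C5 while the acid delivered H2 to N7. The forecaster expected an attraction between the acid and N7 in the reactant to raise the barrier somewhat. It argued that little geometric reorganisation would be needed and that the enamine would be a good donor. It thought the benzofuran-type ring would reduce the electrophilicity of C5 only slightly. Charge separation should be costly in a product that pairs an iminium with a carboxylate. The forecaster reasoned that internal electrostatics would hold the two close charges, and it expected the proton transfer to stabilise the negative charge on N7. From this balance the forecaster inferred one figure for the barrier.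

The forecaster reasoned that N7 would become sharply more basic as the carbon-nitrogen double bond polarised. It expected the proton to be well advanced, but it judged that a transfer forming a carboxylate would carry a cost and remain incomplete. It pictured H2 shared between the two heavy atoms and slightly nearer the oxygen. The forecaster inferred one length for H2-O2 and one for N7-H2 in the transition structure.

Both geometries and energies come from the neural network potential OrbMol v2. Gas-phase electronic energy is meant, counted from the partners' complex, except where stated.

The calculation arrives at a barrier that comes to 18.8 kcal/mol. The blind forecast of 11.0 kcal/mol for the barrier turned out 7.8 kcal/mol too low. The energy balance of the step is a reaction energy of 4.2 kcal/mol from the first minimum to the last. The path started from one starting conformer.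

Now the bonds. The Wiberg bond orders were taken from GFN2-xTB. The enamine unit has a C3-C11 bond order of 1.39 at the saddle and an N6-C3 bond order of 1.35. The imine unit has a C5-N7 bond order of 1.35, and the carboxyl unit has an O2-C1 bond order of 1.42. The new carbon-carbon bond shows a C5-C11 bond order of 0.30. Its computed lengths are C5-C11 at 2.27 Å at the saddle and C5-C11 at 1.59 Å at the path's product end.

The proton's contact with nitrogen carries an N7-H2 bond order of 0.80 at the saddle. The optimised structures place N7-H2 at 1.05 Å at the saddle point and N7-H2 at 1.02 Å at the path's product end. The blind forecast of 1.32 Å for N7-H2 at the saddle ended up 0.27 Å too long. The oxygen side carries an H2-O2 bond order of 0.08. Its geometry has H2-O2 of length 0.98 Å at the reactant end of the path and H2-O2 at 1.65 Å at the saddle point. The forecast of 1.20 Å for H2-O2 turned out 0.45 Å too short. The potential imitates ωB97M-V with def2-TZVPD. To agree with DFT on like steps, the energy of the saddle point was lowered by three tenths of a kcal/mol.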